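Here is the step: `[Pd+:3](<-[OH:4][B-:2]([c:6]1sccc1)(O)O)(<-[P:5](C)(C)C)[c:1]1c(noc1C)NS(=O)(c1c(scc1)C(Nc1c(C)c(c(cc1C)C)CO)=O)=O>>[Pd:3]([c:1]1c(onc1NS(=O)(c1ccsc1C(=O)Nc1c(C)cc(C)c(c1C)CO)=O)C)(<-[OH:4][B:2](O)O)([c:6]1cccs1)<-[P:5](C)(C)C`. Start at the far end, at the hydroxymethyl group on a benzene ring that also carries three methyl groups. The nitrogen on that ring belongs to an amide, and the amide carbonyl sits on a thiophene. The neighbouring ring carbon of that thiophene holds a sulfonyl group, whose nitrogen leads on to an isoxazole ring with a methyl group of its own. Carbon C1 of the isoxazole sits on the metal. OrbMol v2 (a neural network potential) gave energies and geometries. Pd3 carries trimethylphosphine through P5. The metal also holds O4, a hydroxyl oxygen on B2, and B2 carries two further hydroxyl groups and a second thiophene ring, attached through C6. What happens here is a transmetalation from a bound boronate. That second thiophene is the group on the move. The bond Pd3-C6 is completed, and C6-B2 is lost.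

Where does C6 sit at the start? C6 already touches Pd3 at the start, though the drawing shows no bond between the two. And how do the groups lie round the metal once the step is under way? At the saddle point C6 stands opposite P5, and O4 opposite C1.

Take the travelling carbon and its two partners. Before the step Pd3-C6 is 2.31 Å, at the transition state 2.14 Å, after the step 2.05 Å. C6-B2 passes from 1.67 Å before the step to 2.01 Å in the transition state. The angle Pd3-C6-B2 goes from 86° before the step to 80° at the saddle point. What happens to the three oxygens on B2? The sum of the three oxygen-boron-oxygen angles at B2 moves from 332° through 344° at the saddle point to 360°. The potential mimics ωB97M-V in def2-TZVPD. Does O4 stay on both of its partners through the saddle point? Pd3-O4 passes from 2.09 Å before the step to 2.11 Å in the transition structure. At the saddle point B2-O4 measures 1.46 Å; it is 1.53 Å before the step and 1.38 Å after the step. The phosphorus has its own story. Before the step Pd3-P5 is 2.23 Å, at the saddle point 2.29 Å, after the step 2.35 Å.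

Values are gas-phase electronic energy, measured from the starting form. The path runs through a saddle point 7.5 kcal/mol above the start. A single starting conformer stands behind the barrier. The step ends 16.7 kcal/mol below its start, and that leaves 24.2 kcal/mol for the reverse step. No further arrangement of the groups round palladium was computed.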